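In the diazo ester `CC(C)(C)OC(=O)[CH:6]=[N+:4]=[N-:2]`, the carbon C6 carries one hydrogen and the carbonyl carbon of a tert-butyl ester group, and a double bond joins it to N4, which bears the formal positive charge; the terminal nitrogen N2 bears the formal negative charge and has N4 as its one neighbour. In chloroacetylene `[CH:9]#[C:1]Cl`, the two carbons of the triple bond carry different groups: C1 bears chlorine and C9 bears hydrogen. The reaction as drawn is `CC(C)(C)OC(=O)[CH:6]=[N+:4]=[N-:2].Cl[C:1]#[CH:9]>>CC(C)(C)OC(=O)[C@H:6]1[N:4]=[N:2][CH:9]=[C:1]1Cl`. Reading the labels across the arrow, C6-C1 forms and N2-C9 forms, so the carbon with the chlorine ends up next to the carbon with the ester group, and the carbon with the hydrogen ends up on the terminal nitrogen. C6 goes from three neighbours to four: hydrogen, the ester group, N4 and C1. C6-N4 drops to a single bond. C1-C9, a triple bond in the reactant, drops to a double bond in the product. N4-N2 is drawn as a double bond on both sides of the arrow, and the formal charges on N4 and N2 are absent from the product. The product is a five-membered ring made of C6, N4, N2, C9 and C1, with the ester group and hydrogen on C6 and chlorine on C1. All of this happens in one step. At its saddle point the reacting atoms form a ring of five atoms, and the ester carbonyl group is s-trans to the reacting C6-N4 double bond. How high is the barrier to this ring closure?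

Energies are electronic, at B3LYP-D3(BJ)/def2-SVP; the barrier is counted from the complex of the two partners; each number in a solvent rests on single points at the gas-phase geometries and is set against the gas phase; 0.5 kcal/mol or less counts as about the same. For this ring closure the calculation finds a barrier of 21.0 kcal/mol in the gas phase. In the conductor-like model acetonitrile raises the barrier by 0.5 kcal/mol and toluene raises it by 0.3 kcal/mol: both count as about the same as in the gas phase. In SMD acetonitrile lowers the barrier by 0.2 kcal/mol and toluene lowers it by 0.2 kcal/mol: both count as about the same as in the gas phase. For acetonitrile SMD leaves the barrier 0.7 kcal/mol below the conductor-like model's, the larger of the two gaps between the models. Charges are IAO charges. The labelled atoms are C6 bearing the ester group, N4 and N2 of the diazo unit, and C1 and C9 of the triple bond; at them C6-C1 and N2-C9 form, C6-N4 drops to a single bond and C1-C9 drops to a double bond. At the transition state the labelled atoms bear 0.21 e less charge, signs aside, than at the reactant end of the path. Of every 100 steps computed alike whose labelled atoms bear over 0.10 e less charge, signs aside, at the transition state, acetonitrile in the conductor-like model lowers the barrier in 31, leaves it about the same in 36 and raises it in 33: this step is one of the 36 with about the same barrier; in SMD acetonitrile leaves this step's barrier about the same.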